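`Fc1cc(F)cc(-c2cc[c:8]([N:4]=[N+:1]=[N-:5])[n:6]c2)c1`

The azide group sits on C8 of a pyridine ring, and the ring nitrogen N6 is the direct neighbour of C8. The azide chain runs from C8 through N4 and the central atom N1 to the terminal atom N5. As drawn, N1 carries a formal positive charge and N5 a formal negative charge. On its other side, C8 is bonded to a ring carbon that bears hydrogen. The second neighbour of N6 is also a ring carbon with hydrogen. The one substituent on the pyridine ring besides the azide group is an aryl group, attached at the carbon para to C8 and separated from N6 by that hydrogen-bearing carbon. This aryl group is a phenyl ring with two fluorine atoms, each meta to the link between the two rings. The reactant is thus the single molecule `[N-]=[N+]=Nc1ccc(-c2cc(F)cc(F)c2)cn1`, and its azide end and ring nitrogen belong to the same chain of atoms.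

The whole change, with labels, is `Fc1cc(F)cc(-c2cc[c:8]([N:4]=[N+:1]=[N-:5])[n:6]c2)c1>>Fc1cc(F)cc(-c2cc[c:8]3[n:4][n:1][n:5][n:6]3c2)c1`. The terminal nitrogen of the azide group bends round onto the ring nitrogen: the new bond N6-N5 forms, and C8-N4 gains double-bond character. As drawn, no bond breaks, and reactant and product are isomers. The product is `Fc1cc(F)cc(-c2cc[c:8]3[n:4][n:1][n:5][n:6]3c2)c1`, which is drawn with no formal charges. It has a five-membered ring of four nitrogen atoms and one carbon atom, fused to a six-membered ring. The atoms C8, N4, N1, N5 and N6 make up the new ring, and C8 and N6 are shared by both rings, with N6 now bonded to three ring neighbours. The aryl group stays on its original carbon of the six-membered ring, with both fluorine atoms in place.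

As drawn, this reaction is an azide-tetrazole ring closure; a card of that class is counted over 53 such reactions that we have computed ourselves, each with a path that joins its two ends; all of them start from a 2-azidopyridine with a group at position 5. The level is ωB97M-V/def2-TZVP//B3LYP-D3(BJ)/def2-SVP in the gas phase, the energies are electronic, and a barrier counts from the minimum at the reactant end of the path. The card's median barrier is 20.2 kcal/mol, and eight of ten of its barriers lie between 19.9 kcal/mol and 20.5 kcal/mol. With each member left out in turn, the median of the others misses its barrier by 0.2 kcal/mol on the mean and comes within two kcal/mol for 100% of them. This reaction's own estimate, made without it, is 20.2 kcal/mol. The barrier from the calculation itself is 20.4 kcal/mol. That lies at the upper edge of the span of the card's middle eight tenths. The estimate came out 0.2 kcal/mol too low, a miss about as large as the card's mean error of 0.2 kcal/mol. At the saddle point, N6-N5 measures 1.97 Å to 1.98 Å in eight of ten of the card's reactions, 1.98 Å by the card's estimate and 1.97 Å in the calculation. As judged by how far its bonds have changed, the saddle point is early.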